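The groups on and next to the reacting atoms come straight off the drawing, `CN(C)C(=O)[C@]1(C)C[C@H:2]2[C:1](=O)[O:9][C@@H:4]1[CH:7]=[CH:8]2>>O=[C:1]=[O:9].CN(C)C(=O)[C@]1(C)C[CH:2]=[CH:8][CH:7]=[CH:4]1`. The step drawn here, read from left to right, is a retro-Diels-Alder loss of carbon dioxide from the bicyclic adduct of a 2-pyrone and an alkene.

C2 and C4 are the two bridgeheads of the adduct, and each carries one hydrogen. Three bridges link them. The saturated bridge runs from C2 through a methylene carbon to a quaternary carbon on C4, and that quaternary carbon bears a methyl group and the dimethylamide group. The lactone bridge holds C1, the carbonyl carbon bonded to C2, and O9, the ring oxygen bonded to C4. The third bridge is the carbon-carbon double bond between C7 and C8, with C7 on C4 and C8 on C2. C2, C4 and the quaternary carbon are the three stereocentres of the adduct.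

Two bonds break: C2-C1 and C4-O9. The lactone bridge leaves as carbon dioxide, in which O9-C1 rises to a double bond beside the carbonyl group of C1. The other product is a six-membered carbocycle with two carbon-carbon double bonds: C2-C8 rises to a double bond, C7-C4 rises to a double bond, and C8-C7 drops to a single bond. C2 and C4 are now alkene carbons with one hydrogen each.

Barriers from the reactant at its lowest located minimum, in electronic energy, in the gas phase, on geometries optimised at B3LYP-D3(BJ)/def2-SVP. From B3LYP-D3(BJ)/def2-SVP to ωB97M-V/def2-TZVP this step's barrier goes from 34.6 kcal/mol to 42.8 kcal/mol: by +8.2 kcal/mol. In its class, 244 steps computed alike, the same change comes to +6.9 kcal/mol in the median and to between +6.3 kcal/mol and +7.3 kcal/mol in eight of ten: this step lies over the upper end of that span. For a next step computed alike expect the barrier at ωB97M-V/def2-TZVP within 0.6 kcal/mol of its barrier at B3LYP-D3(BJ)/def2-SVP plus the class's median: in the class itself that held for eight of ten or more of the steps. This step's own barriers, 34.6 kcal/mol at B3LYP-D3(BJ)/def2-SVP and 42.8 kcal/mol at ωB97M-V/def2-TZVP, differ by 8.2 kcal/mol; adding the median gives 41.5 kcal/mol and leaves 1.3 kcal/mol: outside the allowance. The 244 steps counted include this step.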